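I make molecules for a living, so I read this result from the drawing forward. Start with a ring of five atoms, labelled in the reaction as drawn: `CC[C:4]#[N+:6][N-:3]C.C/[CH:5]=[CH:2]\OC(F)(F)F>>CC[C:4]1=[N:6][N:3](C)[C@@H:5](C)[C@H:2]1OC(F)(F)F`. As drawn, from left to right, this step is a 1,3-dipolar cycloaddition of a nitrile imine to an alkene.

Three of the five atoms, C4, N6 and N3, lie in a row in `CC[C:4]#[N+:6][N-:3]C`. C4 carries the ethyl group and is drawn with a triple bond to N6. N6 has a plus sign, and N3 has a minus sign and a methyl group. The other two ring atoms, C5 and C2, are the ends of the double bond in `C/[CH:5]=[CH:2]\OC(F)(F)F`. C5 carries a methyl group and a hydrogen, C2 carries a hydrogen and the trifluoromethoxy group through its oxygen, and the two groups are drawn cis.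

Now the right-hand side, `CC[C:4]1=[N:6][N:3](C)[C@@H:5](C)[C@H:2]1OC(F)(F)F`. Two bonds form, C4-C2 and N3-C5. C2-C5 drops to a single bond. C4-N6 is drawn double here, and the plus and minus signs are gone. C4 has the ethyl group, N6 and C2 as neighbours, while N3 has the methyl group, N6 and C5. The methyl group stays on C5, the trifluoromethoxy group stays on C2, and both of these carbons are drawn with a set configuration. The drawing stops there; heights and positions on the path need numbers.

The setting, unless another is named: electronic energy, B3LYP-D3(BJ)/def2-SVP, the gas phase, with a barrier measured from the complex of the two partners. Bond orders are Wiberg bond orders in the IAO basis and charges are IAO charges.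

Now the path. The pairs to watch are C4 with C2 and N3 with C5. At 1% of the stretch of the path in which the bonds change, the electronic energy at B3LYP-D3(BJ)/def2-SVP in the gas phase is 7.0 kcal/mol above the complex of the two partners, with C4-C2 at 2.71 Å (bond order 0.05), N3-C5 at 2.71 Å (0.06).

Where does the transition state lie? The transition state is reached at 37% of the stretch of the path in which the bonds change.

How high is that point? The calculation gives an 11.1 kcal/mol barrier at B3LYP-D3(BJ)/def2-SVP in the gas phase, in electronic energy, above the complex of the two partners. Beside it stands a 12.3 kcal/mol barrier at ωB97M-V/def2-TZVP//B3LYP-D3(BJ)/def2-SVP in the gas phase, in electronic energy, above the complex of the two partners.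

How far have the bond changes come at that point? Judged by how far the bond changes have come at the transition state, 24% on average (under 40% early, over 60% late), the transition state is early; the per cent of the stretch says where it lies on the way, which is another measure.

The path has a single stage.

Where do C4-C2 and N3-C5 stand near the close of the stretch? At 98% of the stretch of the path in which the bonds change, the electronic energy at B3LYP-D3(BJ)/def2-SVP in the gas phase is 39.3 kcal/mol below the complex of the two partners, with C4-C2 at 1.60 Å (bond order 0.94), N3-C5 at 1.65 Å (0.89). At 98% of that stretch the path is not yet at its end: the energy there lies 18.7 kcal/mol above the minimum at the product end of the path. The step as drawn comes with a -58.0 kcal/mol reaction energy at B3LYP-D3(BJ)/def2-SVP in the gas phase, in electronic energy, between the minima at the two ends of the path.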